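What barrier does this step have, and what does it tell me about a next step of its kind?

Let us look at the groups on the reacting atoms in the reaction as drawn: `C[C:3](/[CH:6]=[C:9](/c1cccc([N+](=O)[O-])c1)[CH:5]=[CH2:1])=[C:4]=O>>C[C:3]1=[CH:6][C:9](c2cccc([N+](=O)[O-])c2)=[CH:5][CH2:1][C:4]1=O`. As drawn, from left to right, this step is a six-electron ring closure of a dienylketene to a cyclohexa-2,4-dienone.

In the reactant, C4 is the central carbon of the ketene unit: it carries the oxygen through a double bond and is also doubly bonded to C3. C3 bears a methyl group and is joined by a single bond to C6. C6 carries one hydrogen and is doubly bonded to C9. C9 carries no hydrogen; it bears an aryl ring with a nitro group meta to the point of attachment, and it is joined by a single bond to C5. C5 carries one hydrogen and is doubly bonded to C1, a methylene end with two hydrogens.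

Read along the chain, the carbons run C4, C3, C6, C9, C5, C1, so the ketene carbon C4 stands at one end and the methylene carbon C1 at the other. One bond forms between these ends: C4-C1, the new bond that closes the ring. No bond breaks. C4-C3 drops to a single bond, as do C6-C9 and C5-C1. C3-C6 rises to a double bond, and so does C9-C5. The carbon-oxygen double bond on C4 is drawn on both sides.

What is new in the product is a ring of six carbons, in which C4 is a ketone carbon and C1, with its two hydrogens, is the saturated ring carbon.

Geometries from B3LYP-D3(BJ)/def2-SVP; on them electronic energies in the gas phase, barriers from the minimum at the reactant end of the path. The barrier of this step: 6.4 kcal/mol at B3LYP-D3(BJ)/def2-SVP; 10.1 kcal/mol at ωB97M-V/def2-TZVP; the move, +3.7 kcal/mol. Its class, 44 steps computed alike, has a median of +3.8 kcal/mol for that change, with eight of ten from +3.3 kcal/mol to +3.9 kcal/mol: this step lies inside that span. A next step of this class computed alike: its barrier at B3LYP-D3(BJ)/def2-SVP plus the class's median, give or take 0.5 kcal/mol, is what to expect at ωB97M-V/def2-TZVP: it held in eight of ten or more of these steps. On this step itself 6.4 kcal/mol with the median added gives 10.2 kcal/mol, 0.1 kcal/mol from the 10.1 kcal/mol at ωB97M-V/def2-TZVP: within that allowance.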